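How high is the barrier of this step, how long are the two breaking bonds at the transition state, and where on the path does that transition state stand? The forecaster could see the structures, the bonds that change, the level and the medium, and it could see no number of the calculation. The step as drawn is `C[C:6](=[O:8])[O:9][C@@H:2](c1cccc(C(F)(F)F)c1)[CH3:1]>>C[C:6]([OH:8])=[O:9].FC(F)(F)c1cccc([CH:2]=[CH2:1])c1`.

The step drawn here, read from left to right, is an ester pyrolysis (syn elimination of an acid from a carboxylic or carbonic ester).

On the left stands an acetate ester. Its oxygen O9 is bonded to C2, and C2 carries the methyl carbon C1 and an aryl ring with a trifluoromethyl group in the meta position. The reacting atoms form a ring of six atoms. In the drawing H1-O8 forms, while H1-C1 and C2-O9 break. C1-C2 rises to a double bond, O9-C6 rises to a double bond, and C6-O8 drops to a single bond.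

The forecaster reasoned that the aryl ring would stabilise a partial positive charge on C2 and lower the barrier. It thought that the meta trifluoromethyl group would work slightly against that effect. The forecaster judged that the hydrogen transfer would be the more demanding part of the step, with C1 an ordinary methyl carbon. The forecaster expected C2-O9 to break in a charge-separated way, and its length at the transition state should show that. H1 should still sit closer to C1 than to O8 at that point. The forecaster concluded that the transition state would be central.

The energy comes next. The level is ωB97M-V/def2-TZVP//B3LYP-D3(BJ)/def2-SVP in the gas phase, the energies are given in electronic energy and a barrier is counted from the minimum at the reactant end of the path, unless something else is named. For this step the calculation arrives at a barrier of 47.7 kcal/mol above the minimum at the reactant end of the path, in electronic energy at ωB97M-V/def2-TZVP//B3LYP-D3(BJ)/def2-SVP in the gas phase. The blind forecast of 40.0 kcal/mol for the barrier in electronic energy above the minimum at the reactant end of the path at ωB97M-V/def2-TZVP//B3LYP-D3(BJ)/def2-SVP in the gas phase lies 7.7 kcal/mol under the calculated value. Across the whole step it has a reaction energy of 9.1 kcal/mol between the minima at the two ends of the path, in electronic energy at ωB97M-V/def2-TZVP//B3LYP-D3(BJ)/def2-SVP in the gas phase.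

Now the geometry, beginning with the bond that gives up the hydrogen. The computed reactant has H1-C1 at 1.10 Å at the reactant end of the path, and the optimised transition state has H1-C1 at 1.27 Å at the transition state. The forecast of 1.35 Å for H1-C1 is 0.08 Å longer than the calculated value and counts as a hit.

The carbon-oxygen bond comes next. In the calculation the reactant has C2-O9 at 1.45 Å at the reactant end of the path, and the saddle point has C2-O9 at 2.10 Å at the transition state. The forecast of 2.05 Å for C2-O9 is 0.05 Å shorter than the calculated value and counts as a hit.

On the receiving side of the hydrogen, the saddle point has H1-O8 at 1.37 Å, and the path ends with H1-O8 at 0.98 Å at the product end of the path.

The motion across the saddle point is the next question. The structure has a single imaginary frequency of 1107i cm-1. H1-O8 makes up 54% of the stretching of the three forming and breaking bonds in the imaginary mode, H1-C1 makes up 45% of the stretching of the three forming and breaking bonds in the imaginary mode and C2-O9 makes up 2% of the stretching of the three forming and breaking bonds in the imaginary mode.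

How far have the bonds come at this point? The bond orders are of Wiberg's kind, in the IAO basis and the charges are IAO charges, at B3LYP-D3(BJ)/def2-SVP. The three bonds drawn as forming or breaking show a bond order of 0.32 for H1-O8 at the transition state, a bond order of 0.53 for H1-C1 and a bond order of 0.29 for C2-O9. The remaining atoms of the ring show a bond order of 1.32 for C1-C2, a bond order of 1.45 for O9-C6 and a bond order of 1.42 for C6-O8. The migrating hydrogen carries 0.15 e on H1 at the reactant end of the path, and then 0.26 e on H1 at the transition state.

In terms of progress, H1-O8 has made 39% of its change in bond order, H1-C1 has made 45% of its change in bond order and C2-O9 has made 67% of its change in bond order. At the transition state, C2-O9 is further along than H1-C1. Over the whole set, the three forming and breaking bonds have made 50% of their change in bond order on average at the transition state. The calculation also yields a synchronicity of 0.83 at the transition state, and the path runs in one stage. As for the place of the saddle point on the path, the blind forecast that the transition state would be central holds: this is a central transition state.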